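Let us put both structures on the board and read them slowly. The starting material is `[H]/[O+:5]=[C-:8]\C(C)(C=[CH2:9])NN`, the product `CC1(NN)C=[CH:9][CH:8]1[OH:5]`. In the reactant C8 is drawn with a negative formal charge and is doubly bonded to O5, which carries the positive formal charge and a hydrogen. C8 has only one other neighbour, a quaternary carbon. That carbon holds a methyl group, a hydrazinyl group and a vinyl group, and the terminal carbon of the vinyl group is C9, which bears H9 and one further hydrogen.

In the product C8 carries the former H9 and a plain hydroxyl group, and it is tied to C9. The ring as drawn has four carbons: the quaternary carbon, the inner alkene carbon, C9 and C8. The double bond stays between the two former vinyl carbons.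

Now the bookkeeping. C8-H9 forms. C8-C9 forms as well and closes the ring. C9-H9 breaks. C8-O5 drops to a single bond. The atoms C8, C9 and H9 make up a three-membered ring at the transition state, and O5 stands outside that ring.

What do we want to know? How are the three ring atoms placed at the start of the stretch in which the bonds change? Where on that stretch does the transition state lie? Which of the changing bonds has come further there? Do the changes come in one stage or in several? And how high is the barrier?

Two conventions, so that we all read the numbers alike. For the energies, unless something else is named, an energy here is an electronic energy at B3LYP-D3(BJ)/def2-SVP in the gas phase, and a barrier is counted from the minimum at the reactant end of the path. For the bonds, by bond order is meant the Wiberg bond order in the IAO basis.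

We start at the reactant end and look at the distance from H9 to C8 and at the gap across which the ring has to close: at 1% of the stretch of the path in which the bonds change the electronic energy at B3LYP-D3(BJ)/def2-SVP in the gas phase is 9.4 kcal/mol above the minimum at the reactant end of the path, with C8-H9 at 1.98 Å (bond order 0.05), C8-C9 at 2.52 Å (0.05), C9-H9 at 1.10 Å (0.90).

Next we ask for the top of the path. In the calculation, the transition state comes at 47% of the stretch of the path in which the bonds change. By another measure, judged by how far the bond changes have come, the transition state is late. For the hydrogen transfer against the ring closure at that geometry, C8-H9 is further along than C8-C9 at the transition state, and C9-H9 is further along than C8-C9 at the transition state. On the question of stages, along the path the bonds change in one stage.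

Past the top, the thing to look at is where H9 now sits and what remains of the gap between the two carbons: at 74% of the stretch of the path in which the bonds change the electronic energy at B3LYP-D3(BJ)/def2-SVP in the gas phase is 10.6 kcal/mol above the minimum at the reactant end of the path, with C8-H9 at 1.09 Å (bond order 0.92), C8-C9 at 2.13 Å (0.71), C9-H9 at 2.10 Å (0.01).

That leaves the height. The path itself has a barrier in electronic energy above the minimum at the reactant end of the path at B3LYP-D3(BJ)/def2-SVP in the gas phase that comes to 31.9 kcal/mol. On the same geometries, the second functional yields a barrier in electronic energy above the minimum at the reactant end of the path at ωB97M-V/def2-TZVP//B3LYP-D3(BJ)/def2-SVP in the gas phase that comes to 36.9 kcal/mol.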